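We begin with what the forecaster has in hand: the structures, the bonds that change, the level and the medium. What it lacks is every number of the calculation, so every energy, length and bond order stays hidden from it. Let us put the step on the board: `C/[N+:8]([CH2-:5])=[CH:7]\c1ccccc1.C[C:2]#[CH:6]>>C[N:8]1[CH2:5][C:2](C)=[CH:6][C@H:7]1c1ccccc1`.

The step drawn here, read from left to right, is a 1,3-dipolar cycloaddition of an azomethine ylide to an alkyne. To fix names, partner A is `[CH2-:5]/[N+:8](C)=[CH:7]/c1ccccc1`, which bears C5, C7 and N8, and partner B is `[CH:6]#[C:2]C`, which bears C2 and C6.

What can we read off the drawing? Partner A is a chain of three atoms, C5, N8 and C7, with the positive charge drawn on N8 and the negative charge on C5. C5 is a methylene end, C7 bears a hydrogen and the phenyl group, and N8 bears a methyl group. Partner B has the triple bond C6-C2, with the methyl group on C2 and a hydrogen on C6. Two bonds form, C7-C6 and C5-C2. The product ring has five atoms: N8, C5, C2, C6 and C7. In the drawing, C7-N8 drops to a single bond, and C6-C2 goes from a triple bond to the double bond of the ring.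

What would someone at this board say with only that much? From these structures the forecaster reasoned toward three things: the height of the barrier, the two forming lengths and the look of the transition state. Let us take them in turn. The forecaster judged partner B to be an unactivated alkyne and expected a larger frontier-orbital gap than in activated cases. It also expected the linear alkyne to bend on the way to the transition state. It reasoned that the loss of translational and rotational freedom should add to the electronic barrier when two molecules combine.

The forecaster reasoned that the two ends of the dipole should differ. It expected the unsubstituted methylene carbon C5 to carry the larger share of the nucleophilic character. It thought the phenyl group on C7 would delocalise the charge there. It concluded that C5-C2 should be shorter than C7-C6 at the transition state.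

The forecaster expected a strongly exergonic step because two strong sigma bonds would form at the cost of two pi bonds. It concluded that the transition state should lie early.

Now we turn to the calculation, and one convention goes on the board: unless the sentence names something else, read every energy as free energy (harmonic, 1 atm) at ωB97M-V/def2-TZVP on geometries from B3LYP-D3(BJ)/def2-SVP in the gas phase and every barrier as measured from the separated molecules.

We start with the frontier orbitals. The calculation places the HOMO of partner A at -4.3 eV at B3LYP-D3(BJ)/def2-SVP and the LUMO of partner A at -1.1 eV at B3LYP-D3(BJ)/def2-SVP. Across from them stand the HOMO of partner B at -7.3 eV at B3LYP-D3(BJ)/def2-SVP and the LUMO of partner B at 1.3 eV at B3LYP-D3(BJ)/def2-SVP. Pairing them across the two molecules, we find that the gap from the HOMO of partner B to the LUMO of partner A at B3LYP-D3(BJ)/def2-SVP, 6.2 eV, is larger than the gap from the HOMO of partner A to the LUMO of partner B at B3LYP-D3(BJ)/def2-SVP, 5.6 eV.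

Next we ask what it costs to pull each partner out of its relaxed shape. Here, the electronic distortion energy of partner A at B3LYP-D3(BJ)/def2-SVP in the gas phase, 5.6 kcal/mol, is smaller than that of partner B, 6.7 kcal/mol. Brought to the saddle point, the two partners have an electronic interaction energy of -12.6 kcal/mol between the two distorted partners at the transition state at B3LYP-D3(BJ)/def2-SVP in the gas phase.

How high is the climb? We write down a barrier that comes to 13.6 kcal/mol above the separated molecules, in free energy (harmonic, 1 atm) at ωB97M-V/def2-TZVP//B3LYP-D3(BJ)/def2-SVP in the gas phase. The blind forecast of 23.0 kcal/mol for the barrier in free energy (harmonic, 1 atm) above the separated molecules at ωB97M-V/def2-TZVP//B3LYP-D3(BJ)/def2-SVP in the gas phase lies 9.4 kcal/mol over the calculated value. Looking at the other end of the step, we note a reaction energy that comes to -71.1 kcal/mol between the separate, relaxed molecules of the two sides, in free energy (harmonic, 1 atm) at ωB97M-V/def2-TZVP//B3LYP-D3(BJ)/def2-SVP in the gas phase.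

Now the two forming bonds, one at a time. The optimised saddle point has C7-C6 at 2.45 Å at the transition state. The forecast of 2.45 Å for C7-C6 is exactly the calculated value and counts as a hit. At the methylene end we read C5-C2 at 2.44 Å. The forecast of 2.25 Å for C5-C2 is 0.19 Å shorter than the calculated value. For scale, the finished ring has C7-C6 at 1.51 Å at the product end of the path and C5-C2 at 1.51 Å.

To say how far these bonds have come we need a second convention: by bond order is meant the Wiberg bond order in the IAO basis, by charge the IAO charge, at B3LYP-D3(BJ)/def2-SVP. The forming bonds stand at C7-C6 with a bond order of 0.21 at the transition state and C5-C2 with a bond order of 0.22. Inside the two partners we find C7-N8 with a bond order of 1.28 and C6-C2 with a bond order of 2.62. Between the two molecules, partner A has given up 0.11 e of charge at the transition state, and partner B has taken up 0.11 e of charge at the transition state.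

On the shape of the path, the path runs in one stage. At the transition state, C5-C2 and C7-C6 are about equally far along. Counted bond by bond, C7-C6 has covered 20% of the way to its product bond order at the transition state, and C5-C2 has covered 21% of the way to its product bond order. The two forming bonds have made 21% of their change in bond order on average. Concerning the position of the saddle point, the blind forecast that the transition state would be early holds: the saddle point is early.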